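The bonds to be made and broken stand in the labelled reaction `C1CC1[NH2+:9][BH3-:7].C[N:3]=[CH2:4]>>C1CC1[NH:9][BH2:7].C[NH:3][CH3:4]`. Two bonds form, H9-N3 and H7-C4, and two break, H9-N9 and B7-H7. The hydrogen H9 leaves N9, the nitrogen that carries the three-membered carbon ring, and ends on N3, the nitrogen with the methyl group. The hydrogen H7 leaves the boron atom B7 and ends on the methylene carbon C4. Then C4-N3 drops to a single bond. On the left, N9 has a formal positive charge and B7 a formal negative one; on the right, both are drawn neutral. The step drawn here, read from left to right, is a transfer of two hydrogens from an amine borane to an imine.

Which structures do the energies belong to? The saddle point and the minima on both sides were optimised at B3LYP-D3(BJ)/def2-SVP, in the gas phase. Every other level named below is a single point on those structures. How high is the barrier, and what does each change of level do to it? From here on, energies are given in electronic energy at B3LYP-D3(BJ)/def2-SVP in the gas phase and a barrier is counted from the separated molecules, unless something else is named.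

Two changes of level are open: one takes the dispersion term away, and the other replaces the basis set. What does the dispersion term do to this barrier? At B3LYP-D3(BJ)/def2-SVP, in electronic energy, the D3(BJ) dispersion term lowers the barrier, counted from the separated molecules, by 5.9 kcal/mol.

What does the change of basis set do? From B3LYP-D3(BJ)/def2-SVP to B3LYP-D3(BJ)/def2-TZVP//B3LYP-D3(BJ)/def2-SVP the barrier, counted from the separated molecules, rises by 4.5 kcal/mol; both barriers are in electronic energy in the gas phase.

With both shifts settled, what are the barriers themselves? The calculation gives the step a barrier that comes to 4.5 kcal/mol above the separated molecules, in electronic energy at B3LYP-D3(BJ)/def2-SVP in the gas phase. And with the dispersion term left out? The step then has a barrier that comes to 10.4 kcal/mol above the separated molecules, in electronic energy at B3LYP/def2-SVP//B3LYP-D3(BJ)/def2-SVP in the gas phase. And with the other basis set? Here the step has a barrier that comes to 9.0 kcal/mol above the separated molecules, in electronic energy at B3LYP-D3(BJ)/def2-TZVP//B3LYP-D3(BJ)/def2-SVP in the gas phase.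

One question remains: how do the two sides of the step compare as relaxed molecules, level by level? The computed step has a -30.3 kcal/mol reaction energy between the separate, relaxed molecules of the two sides, in electronic energy at B3LYP-D3(BJ)/def2-SVP in the gas phase. Next comes a -31.3 kcal/mol reaction energy between the separate, relaxed molecules of the two sides, in electronic energy at B3LYP/def2-SVP//B3LYP-D3(BJ)/def2-SVP in the gas phase. The last entry is a -29.3 kcal/mol reaction energy between the separate, relaxed molecules of the two sides, in electronic energy at B3LYP-D3(BJ)/def2-TZVP//B3LYP-D3(BJ)/def2-SVP in the gas phase.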